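Start with what is on the page. In the methyl member the diene is `C/[CH:9]=[CH:2]/[CH:4]=[CH2:3]`, in the methoxy member it is `CO/[CH:9]=[CH:2]/[CH:4]=[CH2:3]`, and both meet `C[C:7](C=O)=[CH2:5]`. C3 is a bare methylene end of the diene, and C9 is the other end. C9 carries the one group that changes: methyl in one member, methoxy in the other. That group therefore sits directly on an atom that takes a new bond. On the other partner, C7 carries a methyl group and the formyl group, while C5 is a bare methylene end. Drawn out for the methyl member, the reaction is `C/[CH:9]=[CH:2]/[CH:4]=[CH2:3].C[C:7](C=O)=[CH2:5]>>C[C@@H:9]1[CH:2]=[CH:4][CH2:3][C@:7](C)(C=O)[CH2:5]1`. Two new bonds form, C3-C7 and C9-C5, and a ring of six atoms closes. C2-C9, C3-C4 and C7-C5 drop to single bonds, and C4-C2 rises to a double bond. The methoxy member makes the same changes.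

The forecaster reasoned that a methoxy group on C9 would feed its lone pair into the diene. It expected this to raise the diene's occupied frontier level beyond what a methyl group would do. The forecaster reasoned that the gap to the partner's empty level would shrink. The forecaster thought the connectivity would suit the two partners poorly, but it argued that the methoxy advantage would persist in smaller form. It expected the methoxy member to have the lower barrier and guessed a figure for the gap.

Unless the sentence names something else, read every energy as electronic energy at ωB97M-V/def2-TZVP on geometries from B3LYP-D3(BJ)/def2-SVP in the gas phase and every barrier as measured from the separated molecules. On the order of the two members, the blind forecast that the methoxy member would have the lower barrier does not hold: the barrier in electronic energy above the separated molecules at ωB97M-V/def2-TZVP//B3LYP-D3(BJ)/def2-SVP in the gas phase for the methoxy member, 21.5 kcal/mol, is higher than that for the methyl member, 20.0 kcal/mol. The blind forecast of 2.0 kcal/mol for the gap by which the methoxy member would lie below the other, both barriers taken in electronic energy above the separated molecules at ωB97M-V/def2-TZVP//B3LYP-D3(BJ)/def2-SVP in the gas phase, came out 3.5 kcal/mol too large. In the calculation, the barrier in electronic energy above the separated molecules at ωB97M-V/def2-TZVP//B3LYP-D3(BJ)/def2-SVP in the gas phase of the methoxy member lies 1.5 kcal/mol above that of the methyl member.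

Next come the transition states. Bond orders are Wiberg bond orders in the IAO basis and charges are IAO charges, at B3LYP-D3(BJ)/def2-SVP. The changed group stands on C9, and the bond to look at is C9-C5. The two members are about the same in the C9-C5 distance, the charge on C3 and the charge on C7, all at the transition state. At the far end of the diene, for C3-C7, C3-C7 at the transition state of the methoxy member, 2.36 Å, is shorter than that bond at the transition state of the methyl member, 2.52 Å. At the transition state of the methyl member, C9-C5 is further along than C3-C7, and at the transition state of the methoxy member, C3-C7 is less advanced than C9-C5. The transition state is early in both members.

On the carbon that bears the changed group, the charge on C9 at the transition state of the methoxy member, 0.10 e, is more positive than that at the transition state of the methyl member, -0.08 e. At C5, the methyl member shows C5 with a charge of -0.25 e at the transition state of the methyl member, and the methoxy member shows C5 with a charge of -0.27 e at the transition state of the methoxy member.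

Where the step ends comes next: the reaction energy in electronic energy between the separate, relaxed molecules of the two sides at ωB97M-V/def2-TZVP//B3LYP-D3(BJ)/def2-SVP in the gas phase for the methoxy member, -39.0 kcal/mol, is higher than that for the methyl member, -41.1 kcal/mol. The geometry's own level gives a second reading of the barriers: the barrier in electronic energy above the separated molecules at B3LYP-D3(BJ)/def2-SVP in the gas phase for the methyl member, 13.4 kcal/mol, is lower than that for the methoxy member, 15.1 kcal/mol.

Does the C3-C7 distance at the transition state go along with the barrier here?

In this pair the lower barrier in electronic energy above the separated molecules at ωB97M-V/def2-TZVP//B3LYP-D3(BJ)/def2-SVP in the gas phase goes with the longer C3-C7 distance at the transition state.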